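Let me read the drawing. Here is the whole step: `COC(=O)C[NH2+:5][BH3-:4].c1csc([CH:1]=[O:6])c1>>COC(=O)C[NH:5][BH2:4].c1csc([CH2:1][OH:6])c1`.

On the left I have `COC(=O)C[NH2+:5][BH3-:4]`. N5 carries H5, a second hydrogen, B4 and a methylene group. That methylene group leads on to a methyl ester. B4 carries H4 and two further hydrogens. The drawing puts a formal positive charge on N5 and a formal negative charge on B4. So nitrogen and boron sit side by side, and each holds one named hydrogen.

The partner is `c1csc([CH:1]=[O:6])c1`. Its ring has five atoms, and one of them is sulfur. C1 sits on that ring, on a carbon next to the sulfur. C1 carries one hydrogen and is double-bonded to O6.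

As drawn, from left to right, this step is a transfer of two hydrogens from an amine borane to a carbonyl group.

Now I write down what must happen. H5 passes from N5 to O6. H4 passes from B4 to C1. So H5-N5 breaks and B4-H4 breaks. H5-O6 forms and H4-C1 forms. That makes two bonds forming and two breaking. C1-O6 drops to a single bond. On the right, N5 keeps one hydrogen, B4 keeps two, and N5 and B4 stay joined. The ester group and the ring hold no labelled atom, and I leave them aside.

I fix my terms now. The setting, unless another is named: electronic energy, B3LYP-D3(BJ)/def2-SVP, the gas phase, with a barrier measured from the complex of the two partners. By bond order is meant the Wiberg bond order in the IAO basis, by charge the IAO charge.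

I take H5 and H4 and their four bonds. 4% into the stretch of the path in which the bonds change, the electronic energy at B3LYP-D3(BJ)/def2-SVP in the gas phase stands at 5.5 kcal/mol above the complex of the two partners; H5-O6 is 1.71 Å long (bond order 0.09), H4-C1 is 2.06 Å long (0.05), H5-N5 is 1.04 Å long (0.80), B4-H4 is 1.22 Å long (0.91).

Where does the transition state lie? The transition state lies at 46% of the stretch of the path in which the bonds change.

How high is it? The calculation gives a barrier that comes to 15.0 kcal/mol above the complex of the two partners, in electronic energy at B3LYP-D3(BJ)/def2-SVP in the gas phase. Beside it stands a barrier that comes to 18.0 kcal/mol above the complex of the two partners, in electronic energy at ωB97M-V/def2-TZVP//B3LYP-D3(BJ)/def2-SVP in the gas phase.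

How far have the four bonds come there? At the transition state the four forming and breaking bonds stand, on average, at 42% of their change in bond order; under 40% counts as early and over 60% as late, so it is central; the per cent of the stretch measures something else, the place on the way. Along the path the bonds change in one stage.

H5-O6, H4-C1, H5-N5 and B4-H4 get one more look. 99% into the stretch of the path in which the bonds change, the electronic energy at B3LYP-D3(BJ)/def2-SVP in the gas phase stands at 5.5 kcal/mol below the complex of the two partners; H5-O6 is 0.97 Å long (bond order 0.80), H4-C1 is 1.11 Å long (0.88), H5-N5 is 1.87 Å long (0.07), B4-H4 is 1.99 Å long (0.06).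

The path goes on beyond the point at 99% of that stretch: the energy there is still 13.0 kcal/mol above the minimum at the product end of the path. The step has a -18.5 kcal/mol reaction energy between the minima at the two ends of the path, in electronic energy at B3LYP-D3(BJ)/def2-SVP in the gas phase.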